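`C(CCN(CC)CC)[N:8]1C/C(=C/c2ccc(cc2)OC)CC1.C[CH2:5][Br:1]`

The bonds at issue are N8-C5 and C5-Br1 in `C(CCN(CC)CC)[N:8]1C/C(=C/c2ccc(cc2)OC)CC1.C[CH2:5][Br:1]>>CCN(CC)CCC[N@+:8]1([CH2:5]C)CC/C(=C\c2ccc(OC)cc2)C1.[Br-:1]`. N8-C5 forms and C5-Br1 breaks. The change drawn is a displacement of halide from an alkyl halide by a tertiary amine. The ring of the substrate has five atoms. One ring carbon carries a double bond to an exocyclic carbon that bears a para-methoxyphenyl group. The substrate has two tertiary nitrogens, and the new bond as drawn goes to N8, the ring nitrogen. N8 also bears a propyl chain terminated by a diethylamino group. On the other partner, C5 is a methylene carbon carrying a methyl group and Br1. In the product N8 bears four carbon substituents and a formal positive charge, and Br1 stands alone as bromide.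

Several questions are open. How long are the two reacting bonds at the saddle point, and what angle do the three reacting atoms make there? How far has each bond changed? Which partner gives electrons?

For the breaking bond the computed reference is C5-Br1 at 1.96 Å at the start of the path, and for the forming bond it is N8-C5 at 1.52 Å at the path's end. The optimised saddle point shows lengths of 2.02 Å for N8-C5 and 2.54 Å for C5-Br1 in the transition state. The three reacting atoms make an angle N8-C5-Br1 of 159° at the transition state. GFN2-xTB yielded the Wiberg bond orders and the charges. This structure carries an N8-C5 bond order of 0.35 at the saddle and a C5-Br1 bond order of 0.52. As for the electrons, the substrate has given up charge at the saddle point, and the bromoethane has taken up charge at the transition state.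

How large is the barrier? Counting starts at the partners' complex, in gas-phase electronic energy, unless noted. The source of energies and geometries is OrbMol v2, a neural network potential. For this step the calculation returns a 32.8 kcal/mol barrier. The path began from a single initial conformer. The potential approximates ωB97M-V in def2-TZVPD.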